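`C/[N+:3]([O-:2])=[CH:1]/C1CC1.C[C:7]#[CH:5]`

Start with the ring of five atoms in which the bonds change at the saddle point: C1, N3, O2, C7 and C5, drawn from the two partners of the reaction `C/[N+:3]([O-:2])=[CH:1]/C1CC1.C[C:7]#[CH:5]>>C[N:3]1[O:2][C:7](C)=[CH:5][C@H:1]1C1CC1`. What are the two molecules? The one that gives three of these atoms is `C/[N+:3]([O-:2])=[CH:1]/C1CC1`, with the chain C1, N3, O2: a carbon doubly bonded to a nitrogen, and on that nitrogen an oxygen. N3 has a formal positive charge and O2 a formal negative one. The other partner is propyne, `C[C:7]#[CH:5]`, which gives the two carbons of its triple bond, C5 and C7. The product is `C[N:3]1[O:2][C:7](C)=[CH:5][C@H:1]1C1CC1`.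

As drawn, from left to right, this step is a 1,3-dipolar cycloaddition of a nitrone to an alkyne.

Which bonds must change? Read the labels across the arrow. Two new bonds form: C1-C5, between the carbon of the nitrone and the hydrogen-bearing end of the alkyne, and O2-C7, between the oxygen and the alkyne carbon that carries the methyl group. No bond breaks as drawn. C1-N3 drops to a single bond. C5-C7, a triple bond in propyne, drops to a double bond. N3-O2 is drawn as a single bond on both sides of the arrow. The formal charges on N3 and O2 are gone in the product, where every atom is drawn neutral. Read round the product and you meet N3, O2, C7, C5, C1 and back to N3: a five-membered ring, with its double bond between C5 and C7.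

What do the reacting atoms carry beyond the bonds that change? Take them in turn around the ring. C1 bears one hydrogen and a cyclopropyl group, and that group stays on C1 in the product, where C1 is drawn as a stereocentre. N3 bears a methyl group. O2 bears nothing else. C5 bears one hydrogen, and C7 bears a methyl group. The two ends of the alkyne differ, and the drawn product has O2 on the methyl-bearing C7 and C1 on the hydrogen-bearing C5.

At B3LYP-D3(BJ)/def2-SVP in the gas phase: electronic energies, counted from the complex of the two partners; a bond's progress is the share made of its change in Wiberg bond order between the path's two ends. The barrier comes to 17.9 kcal/mol, the reaction energy to -40.1 kcal/mol. The saddle point in numbers: C1-C5 2.17 Å (bond order 0.34) and O2-C7 2.16 Å (bond order 0.29). At the saddle point the two forming bonds have come 31% of their way on the mean; its class, 223 steps computed alike, has a median of 31%, with eight of ten from 28% to 33%: this step lies inside that span. Of these steps the half with a reaction energy of -43.3 kcal/mol or under has its saddle points at a median of 29%, the other half at 32%: in this class the bonds have come less far at the saddle points of the more downhill steps; this step is of the less downhill half. Three classes, computed alike and ordered by their median reaction energies, each with that median and, behind it, the median of how far the bonds have come at its saddle points: this step's class, 223 steps: -43.3 kcal/mol, 31%; a [2+2] cycloaddition of two ketenes to a 4-alkylidene beta-lactone (the diketene type), 251 steps: -30.8 kcal/mol, 33%; a 1,5-electrocyclisation of a vinyldiazo compound to a 3H-pyrazole, 58 steps: -2.4 kcal/mol, 41%. Eight of ten or more of the steps of this step's class keep within 3 points of its median; allow for as much on a next step of the class; less far the more downhill that next step is. At the more reliable ωB97M-V/def2-TZVP the median reaction energy for the 1,5-electrocyclisation of a vinyldiazo compound to a 3H-pyrazole would be about -9 kcal/mol in place of -2.4 kcal/mol.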